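How far along its path does the saddle point of this step lie, and where does that place the step among others of its class?

At the reactant end of the path, before any bond has started to change, the two partners are intact. One is `Clc1cccc([C:5]#[N+:1][O-:2])c1`: a chain of three atoms, C5, N1 and O2, with a triple bond between C5 and N1, a single bond between N1 and O2, a formal positive charge on N1 and a formal negative charge on O2. The other is `COC(=O)[C:7]#[C:8]C(F)(F)F`, in which C7 and C8 share a triple bond. The step as drawn is `Clc1cccc([C:5]#[N+:1][O-:2])c1.COC(=O)[C:7]#[C:8]C(F)(F)F>>COC(=O)[c:7]1[o:2][n:1][c:5](-c2cccc(Cl)c2)[c:8]1C(F)(F)F`. The step drawn here, read from left to right, is a 1,3-dipolar cycloaddition of a nitrile oxide to an alkyne.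

C5 and O2 are the two ends of the chain, and C7 and C8 are the two ends of the alkyne. Two bonds form. C5-C8 joins the carbon end of the chain to the alkyne carbon that carries the trifluoromethyl group, and O2-C7 joins the oxygen end to the alkyne carbon that carries the ester group. No bond breaks as drawn. C5-N1 and C8-C7, each drawn triple in its reactant, become bonds of a new ring in the product, and N1-O2 stands in that ring as well. The ring of the product has five atoms, in the order C7, O2, N1, C5, C8.

Each carbon among the reacting atoms carries a group. C5 bears a phenyl ring with a chlorine at a meta position, counted from the ring carbon bonded to C5. C7 bears the methyl ester, attached through its carbonyl carbon. C8 bears the trifluoromethyl group. N1 and O2 carry no group. All three groups stay on the same atoms in the product, where C5 is the neighbour of N1, C7 is the neighbour of O2, and C8 stands between C5 and C7. At the saddle point the reacting atoms form a ring of five atoms.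

How far a bond has come means the share that it has made of its change in Wiberg bond order between the path's two ends; energies are electronic, at B3LYP-D3(BJ)/def2-SVP, in the gas phase, counted from the complex of the two partners. This step's barrier is 16.3 kcal/mol and its reaction energy -72.9 kcal/mol. The saddle point has C5-C8 at 2.22 Å (bond order 0.26) and O2-C7 at 2.28 Å (bond order 0.20). 20%: so far, on the mean, the two forming bonds have come at the saddle point; over 118 steps of the class, computed alike, the median is 18%, and the middle eight tenths run from 16% to 20%: this step lies at the upper edge of that span. These steps split at their median reaction energy, -76.2 kcal/mol: the more downhill half has its saddle points at a median of 17%, the other half at 19%: in this class the bonds have come less far at the saddle points of the more downhill steps; this step is of the less downhill half. Its class beside two others computed alike, in the order of their median reaction energies; each gives that median and the median of how far the bonds have come at the saddle points: this step's class, 118 steps: -76.2 kcal/mol, 18%; a 1,3-dipolar cycloaddition of a diazo compound to an alkene, 657 steps: -23.3 kcal/mol, 34%; a loss of carbon monoxide from a furan-2,3-dione to an alpha-oxoketene, 158 steps: +18.8 kcal/mol, 69%. At the more reliable ωB97M-V/def2-TZVP the median reaction energy for the 1,3-dipolar cycloaddition of a diazo compound to an alkene would be about -31 kcal/mol in place of -23.3 kcal/mol.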